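I begin with the structures and nothing else: `C[C@@H:2]([O:1][CH:6]=[CH2:7])[C:5]#[C:9]C(F)(F)F>>C[CH:2]=[C:5]=[C:9](C(F)(F)F)[CH2:7][CH:6]=[O:1]`. The forecaster reasoned that six atoms, O1, C2, C5, C9, C7 and C6, would close into one cyclic array. The step drawn here, read from left to right, is a propargyl Claisen-type [3,3]-sigmatropic rearrangement to an allene. In the computed transition state, the group on the carbon losing its bond to oxygen is pseudo-equatorial: seen along the breaking bond, it lies farther than that carbon's hydrogen from the carbon beyond the oxygen; the pseudo-axial arrangement was not computed, so this barrier is that of the pseudo-equatorial arrangement alone and is not shown to be the reaction's lowest.

I read the drawing atom by atom. O1 sits between C2 and C6. C6 holds a hydrogen and carries a double bond to C7. C7 is the methylene end of the vinyl group. C2 holds a methyl group and a hydrogen, and it is bonded to C5. C5 and C9 share the triple bond. C9 holds the trifluoromethyl group.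

Now I commit to the changes. C7-C9 forms. O1-C2 breaks. C6-O1 rises to a double bond, and C7-C6 drops to a single bond. C2-C5 rises to a double bond, and the triple bond C5-C9 becomes a double bond. So the right side carries an allene over C2, C5 and C9, and an aldehyde at C6.

What shape should the saddle point take? The forecaster reasoned that the secondary carbon C2 would tolerate partial positive character as O1-C2 stretched. It expected that bond to loosen early. The forecaster thought the trifluoromethyl group would pull electron density away from C9. It reasoned that C9 would then be a poorer partner for C7. The forming bond was expected to trail a little. The forecaster pictured a somewhat dissociative transition state. It expected O1-C2 already stretched and C7-C9 still long.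

And the height? The forecaster argued that bending the linear alkyne toward an allene would raise the barrier slightly. It thought the secondary carbon and the polarised alkyne end would lower it slightly. The forecaster judged the change to an allene and a carbonyl clearly exergonic, so the transition state should not be late. The forecaster pictured both bonds midway at the saddle point and concluded that it would be central.

I leave that reasoning there and open the calculation. Energy comes first. What follows is free energy (harmonic, 1 atm) at M06-2X/def2-TZVP on geometries from B3LYP-D3(BJ)/def2-SVP in the gas phase wherever nothing else is named, with each barrier counted from the minimum at the reactant end of the path.

How high is the climb? The calculation gives a barrier in free energy (harmonic, 1 atm) above the minimum at the reactant end of the path at M06-2X/def2-TZVP//B3LYP-D3(BJ)/def2-SVP in the gas phase that comes to 26.7 kcal/mol. The blind forecast of 28.0 kcal/mol for the barrier in free energy (harmonic, 1 atm) above the minimum at the reactant end of the path at M06-2X/def2-TZVP//B3LYP-D3(BJ)/def2-SVP in the gas phase came out 1.3 kcal/mol too high, which counts as a hit. The step as a whole comes with a reaction energy in free energy (harmonic, 1 atm) between the minima at the two ends of the path at M06-2X/def2-TZVP//B3LYP-D3(BJ)/def2-SVP in the gas phase that comes to -26.4 kcal/mol.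

Is there anything to stop at on the way? The path has a single stage. Along the path C7-C9 and O1-C2 change together. The saddle point carries a single imaginary frequency of 447i cm-1. Which bonds does that motion stretch? Of the stretching of the two forming and breaking bonds in the imaginary mode, C7-C9 makes up 60%. Of the stretching of the two forming and breaking bonds in the imaginary mode, O1-C2 makes up 40%.

Now the geometry, bond by bond. I take the breaking bond. The starting structure has O1-C2 measuring 1.42 Å at the reactant end of the path. The optimised saddle point has O1-C2 measuring 1.66 Å at the transition state. The forecast of 1.95 Å for O1-C2 came out 0.29 Å too long.

I take the new bond. The same saddle point has C7-C9 measuring 2.12 Å. The forecast of 2.30 Å for C7-C9 came out 0.18 Å too long. The new bond then settles at C7-C9 measuring 1.52 Å at the product end of the path.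

Lengths alone leave one question open, and I need a second measure for it. By bond order is meant the Wiberg bond order in the IAO basis, by charge the IAO charge, at B3LYP-D3(BJ)/def2-SVP. The two bonds drawn as changing appear as C7-C9 with a bond order of 0.35 at the transition state and O1-C2 with a bond order of 0.63. Around the ring stand C6-O1 with a bond order of 1.29 and C2-C5 with a bond order of 1.23. Beside them come C7-C6 with a bond order of 1.52 and C5-C9 with a bond order of 2.37.

How far has each bond come? C7-C9 has covered 36% of the way to its product bond order. O1-C2 has covered 32% of the way to its product bond order. At the transition state, C7-C9 and O1-C2 are about equally far along. The computed structure has a synchronicity of 0.95 at the transition state. On average the two forming and breaking bonds stand at 34% of their change in bond order at the transition state. On the position of the saddle point along the path, the blind forecast that the transition state would be central does not hold: the saddle point is early.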